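Which bonds change in the step `C[S@:8](=[O:2])[CH2:4]/[CH:7]=[CH:9]/c1ccc(Cl)cc1>>C[S:8][O:2][C@@H:9](c1ccc(Cl)cc1)[CH:7]=[CH2:4]`, and how high is its barrier? The step drawn here, read from left to right, is a [2,3]-sigmatropic rearrangement of an allylic sulfoxide or selenoxide (the Mislow-Evans type). The bond C9-O2 has to be made and the bond C4-S8 has to be broken.

The reactant is a sulfoxide with no formal charge drawn on any atom. S8 carries a methyl group, the oxygen O2 through a drawn double bond, and the methylene carbon C4, and it is drawn with a defined configuration. C4 bears two hydrogens and is joined by a single bond to C7. C7 and C9 share a double bond, drawn trans, with one hydrogen on each. C9 also carries a para-chlorophenyl group, whose chlorine stands opposite the point of attachment.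

The three carbons C4, C7 and C9 make up the allyl chain, and the two bonds named above lie at its two ends: oxygen gains C9 at one end, and sulfur loses C4 at the other. Along the chain, C7-C4 rises to a double bond and C9-C7 drops to a single bond. S8-O2 drops to a single bond as well. At the saddle point the reacting atoms S8, O2, C9, C7 and C4 form a ring of five atoms. The methyl group and the aryl ring have no bond among those that change.

The product is a sulfenate ester with a terminal vinyl group. Its new stereocentre is C9, which bears O2, the aryl group, C7 and one hydrogen, and S8 is left with the methyl group and O2.

The geometries come from B3LYP-D3(BJ)/def2-SVP; the barriers, electronic energies in the gas phase, count from the reactant at its lowest located minimum. 13.3 kcal/mol at B3LYP-D3(BJ)/def2-SVP, 19.6 kcal/mol at B3LYP-D3(BJ)/def2-TZVP: this step's barrier moves by +6.3 kcal/mol between the two. Over 99 steps of the class, computed alike, that change has a median of +5.9 kcal/mol; its middle eight tenths run from +2.4 kcal/mol to +7.2 kcal/mol: this step lies inside that span. A next step of this class computed alike: its barrier at B3LYP-D3(BJ)/def2-SVP plus the class's median, give or take 3.5 kcal/mol, is what to expect at B3LYP-D3(BJ)/def2-TZVP: it held in eight of ten or more of these steps. On this step itself 13.3 kcal/mol with the median added gives 19.2 kcal/mol, 0.4 kcal/mol from the 19.6 kcal/mol at B3LYP-D3(BJ)/def2-TZVP: within that allowance; taken as it is, the barrier at B3LYP-D3(BJ)/def2-SVP misses that at B3LYP-D3(BJ)/def2-TZVP by 6.3 kcal/mol; this step is one of the 99 steps counted.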